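`Clc1ccc(SC[C:3](c2ccc(Cl)cc2)=[O:6])cc1.[MnH:5]<-1<-2(<-[C-]#[O+])(<-[P:2](C(C)C)(CC[NH:7]1CC[P:4]2(C(C)C)C(C)C)C(C)C)<-[C-]#[O+]`

My organic partner is a ketone. C3 carries O6, a chlorophenyl ring and a methylene group that ends in a chlorophenylthio group. Where does it sit relative to the metal? I draw the step, a manganese hydride meeting this ketone: `Clc1ccc(SC[C:3](c2ccc(Cl)cc2)=[O:6])cc1.[MnH:5]<-1<-2(<-[C-]#[O+])(<-[P:2](C(C)C)(CC[NH:7]1CC[P:4]2(C(C)C)C(C)C)C(C)C)<-[C-]#[O+]>>[Mn+:5]<-1<-2(<-[C-]#[O+])(<-[P:2](CC[NH:7]1CC[P:4]2(C(C)C)C(C)C)(C(C)C)C(C)C)<-[C-]#[O+].Clc1ccc(SC[C@H:3](c2ccc(Cl)cc2)[O-:6])cc1`. The two molecules form one complex at the start. The origin of both geometries and energies is OrbMol v2 (a neural network potential). At the start Mn5 carries two carbon monoxide ligands and an amine pincer with two diisopropylphosphino arms. H5 sits directly on Mn5, and H7 sits on N7, which is bonded to Mn5 as well. Ethane bridges join N7 to P2 and to P4. Which atoms move? As drawn, C3-H5 forms, and Mn5-H5 breaks. The drawing shows a hydride transfer from manganese to a carbonyl carbon, which gives an ion pair. In the end drawing, C3 carries the former H5 and O6, Mn5 has a positive charge, and O6 has a negative charge. H7 stays on N7 in both halves. The drawing now leaves me with questions. What spin does the metal carry? Does anything hold O6 at the end? Does H5 part from Mn5 completely? I answer them in turn. The complex was treated as a singlet throughout. The step ends at an ion pair, in which O6 is held by H7 on N7. The drawing omits it, but at the end H5 is still held by Mn5 as well. Next I read the shape at the three points. No bond lengths are given for the start and the end, as too few were checked. C3-H5 stands at 1.65 Å in the transition state, and Mn5-H5 comes to 1.74 Å at the transition state. O6···H7 comes to 1.99 Å at the transition state, and N7-H7 stands at 1.03 Å in the transition structure. O6-C3 is 1.24 Å at the saddle point. Mn5-N7 reads 2.14 Å at the saddle point. Mn5-P4 comes to 2.30 Å in the transition structure, and Mn5-P2 is 2.30 Å in the transition structure. I turn to the energies. OrbMol v2 imitates ωB97M-V/def2-TZVPD; a small network taught at this level on like steps corrected its electronic energies. Zero-point energy is not part of the electronic energies, while a hydrogen moves in this step. The measure is gas-phase electronic energy, from the first minimum. The step costs a climb of 8.7 kcal/mol to the saddle point. The barrier starts from one conformer and arrangement of the partners, and a lower one may exist. The step ends 4.6 kcal/mol above its start, and it keeps a return barrier of 4.1 kcal/mol. The remaining steps of the cycle were not calculated.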